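Could you take me along this reaction, starting from the reactant end?

Gladly, and we will read the structures before any number comes in. Here is the step as drawn: `C[N+:4](=[CH2:5])[CH2-:2].C[C:6](CO)=[CH2:8]>>C[N:4]1[CH2:5][CH2:8][C@:6](C)(CO)[CH2:2]1`

The step drawn here, read from left to right, is a 1,3-dipolar cycloaddition of an azomethine ylide to an alkene.

Start at the reactant end, on the left. In the dipole, N4 bears a methyl group and a positive formal charge. It is double-bonded to C5 and single-bonded to C2, and C2 carries a negative formal charge. In the alkene, the double bond joins C6 and C8. C8 is a methylene end, and C6 bears a methyl group and a hydroxymethyl group.

Now the right side. The product holds a ring of five atoms: N4, C5, C8, C6 and C2. N4 keeps its methyl group, and C6 keeps both of its groups. C6 is now bonded to four carbon atoms.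

The drawing therefore demands two new bonds. C5-C8 forms, and C2-C6 forms. C5-N4 drops to a single bond, and C8-C6 drops to a single bond. What the drawing leaves open is where the transition state lies on the path, how high it stands and how the two new bonds share out their change.

To follow the path we need a convention: energies are given in electronic energy at B3LYP-D3(BJ)/def2-SVP in the gas phase, unless something else is named, and a barrier is counted from the complex of the two partners. Bond orders are Wiberg bond orders in the IAO basis.

Now take the atoms of the two new bonds, C5 with C8 and C2 with C6: the point at 25% of the stretch of the path in which the bonds change has an electronic energy at B3LYP-D3(BJ)/def2-SVP in the gas phase of 2.4 kcal/mol above the complex of the two partners, with 2.60 Å for C5-C8 (bond order 0.19), 2.58 Å for C2-C6 (0.17).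

Where does the transition state lie? The transition state comes at 32% of the stretch of the path in which the bonds change.

How high does it stand? The calculation finds a barrier of 2.6 kcal/mol above the complex of the two partners, in electronic energy at B3LYP-D3(BJ)/def2-SVP in the gas phase. A second calculation gives a barrier of 4.3 kcal/mol above the complex of the two partners, in electronic energy at ωB97M-V/def2-TZVP//B3LYP-D3(BJ)/def2-SVP in the gas phase.

How far have the two forming bonds come at that spot? At the transition state the two forming bonds stand, on average, at 22% of their change in bond order; under 40% counts as early and over 60% as late, so it is early; the per cent of the stretch measures something else, the place on the way.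

And how do C5-C8 and C2-C6 compare there? C5-C8 and C2-C6 are about equally far along at the transition state.

Do the two bonds change together along the path, or one after the other? Along the path C5-C8 and C2-C6 change together.

Where does each of them reach the midpoint of its change? C5-C8 reaches half of its change at 53% of the stretch of the path in which the bonds change, and C2-C6 reaches half of its change at 54% of that stretch.

Look again at the atoms C5, C8, C2 and C6: the point at 75% of the stretch of the path in which the bonds change has an electronic energy at B3LYP-D3(BJ)/def2-SVP in the gas phase of 19.5 kcal/mol below the complex of the two partners, with 1.98 Å for C5-C8 (bond order 0.79), 1.98 Å for C2-C6 (0.74).

The point at 75% of that stretch is not the path's end: its energy stands 39.3 kcal/mol above the minimum at the product end of the path.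

For the step as drawn, the calculation gives a reaction energy between the minima at the two ends of the path, in electronic energy at B3LYP-D3(BJ)/def2-SVP in the gas phase that comes to -58.8 kcal/mol.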